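`O=[c:3]1[o:6][n:4][c:9](-[c:1]2ccc(-c3ccncc3)o2)[o:5]1`

I look at the ring. It has five members: C3, O6, N4, C9 and O5. C3 carries a carbonyl oxygen and is bonded to both ring oxygens. O6 is bonded to N4. C9 is bonded to N4 and O5, and it carries C1, a carbon of a furan ring. That furan holds a pyridine ring on its other carbon beside the furan oxygen.

I write the step out: `O=[c:3]1[o:6][n:4][c:9](-[c:1]2ccc(-c3ccncc3)o2)[o:5]1>>O=[C:3]=[O:6].c1cc(-c2cc[c:1]([N:4]=[C:9]=[O:5])o2)ccn1`.

The step drawn here, read from left to right, is a loss of carbon dioxide from a dioxazolone to an isocyanate (the Lossen type).

I read the changes off the drawing. C1-N4 forms. C1-C9 breaks. N4-O6 breaks. C3-O5 breaks. C9-O5 rises to a double bond. O6-C3 rises to a double bond. So C3 leaves with O6 and its carbonyl oxygen as carbon dioxide, and the furan ends up carrying the isocyanate through N4.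

What could set the height of the climb? The forecaster reasoned that breaking N4-O6 and partly opening the ring would set the barrier. It reasoned that the electron-rich furan would ease the shift of C1 from C9 onto N4. It judged the pyridine ring too remote to matter. The forecaster argued that a fragile nitrogen-oxygen single bond would give way to carbon dioxide and a stable heterocumulene. It expected that trade to drive the step.

Now I need energies. Here the level is ωB97M-V/def2-TZVP//B3LYP-D3(BJ)/def2-SVP in the gas phase, energies are told in electronic energy and a barrier is measured from the reactant at its lowest located minimum, save where something else is named.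

I commit to the main number: the calculation gives a 43.7 kcal/mol barrier at ωB97M-V/def2-TZVP//B3LYP-D3(BJ)/def2-SVP in the gas phase, in electronic energy, above the reactant at its lowest located minimum. The blind forecast of 31.0 kcal/mol for the barrier in electronic energy above the reactant at its lowest located minimum at ωB97M-V/def2-TZVP//B3LYP-D3(BJ)/def2-SVP in the gas phase proved 12.7 kcal/mol too low.

Where does the count start? A second starting point exists, and I take it now. From there the calculation returns a 43.0 kcal/mol barrier at ωB97M-V/def2-TZVP//B3LYP-D3(BJ)/def2-SVP in the gas phase, in electronic energy, above the minimum at the reactant end of the path.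

Next I keep the geometries and change the method. Level after level on the same structures (the saddle point and the minima on both sides, from B3LYP-D3(BJ)/def2-SVP), the barrier in electronic energy above the reactant at its lowest located minimum in the gas phase reads 40.2 kcal/mol at B3LYP-D3(BJ)/def2-SVP, 41.7 kcal/mol at ωB97X-D/6-311+G(d,p), 47.6 kcal/mol at ωB97X-D/def2-SVP, 44.6 kcal/mol at ωB97X-D/def2-TZVP and 43.7 kcal/mol at ωB97M-V/def2-TZVP.

I check each shift against the method of the geometry. In electronic energy in the gas phase, the change from B3LYP-D3(BJ)/def2-SVP to ωB97X-D/6-311+G(d,p)//B3LYP-D3(BJ)/def2-SVP raises the barrier, counted from the reactant at its lowest located minimum, by 1.5 kcal/mol. I move to the next one. In electronic energy in the gas phase, the change from B3LYP-D3(BJ)/def2-SVP to ωB97X-D/def2-SVP//B3LYP-D3(BJ)/def2-SVP raises the barrier, counted from the reactant at its lowest located minimum, by 7.4 kcal/mol. One remains. In electronic energy in the gas phase, the change from B3LYP-D3(BJ)/def2-SVP to ωB97X-D/def2-TZVP//B3LYP-D3(BJ)/def2-SVP raises the barrier, counted from the reactant at its lowest located minimum, by 4.4 kcal/mol.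

Now I surround the molecule with a continuum. The barrier, counted from the reactant at its lowest located minimum, moves by 0.4 kcal/mol on the way from the gas phase into a conductor-like polarizable continuum model of acetonitrile, at B3LYP-D3(BJ)/def2-SVP, in electronic energy: the two values count as about the same. I try a second model. The barrier, counted from the reactant at its lowest located minimum, moves by 0.7 kcal/mol on the way from the gas phase into the SMD (solvation model based on density) continuum model of acetonitrile, at B3LYP-D3(BJ)/def2-SVP, in electronic energy: the two values count as about the same. I change the solvent. The barrier, counted from the reactant at its lowest located minimum, moves by 0.2 kcal/mol on the way from the gas phase into a conductor-like polarizable continuum model of toluene, at B3LYP-D3(BJ)/def2-SVP, in electronic energy: the two values count as about the same. I try its second model. The barrier, counted from the reactant at its lowest located minimum, moves by 0.4 kcal/mol on the way from the gas phase into the SMD (solvation model based on density) continuum model of toluene, at B3LYP-D3(BJ)/def2-SVP, in electronic energy: the two values count as about the same.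

Where does the step lead? The step ends at a reaction energy of -43.9 kcal/mol at ωB97M-V/def2-TZVP//B3LYP-D3(BJ)/def2-SVP in the gas phase, in electronic energy, between the minima at the two ends of the path. The geometry's method gives a reaction energy of -48.7 kcal/mol at B3LYP-D3(BJ)/def2-SVP in the gas phase, in electronic energy, between the minima at the two ends of the path. The calculation also has a reaction energy of -40.7 kcal/mol at ωB97M-V/def2-TZVP//B3LYP-D3(BJ)/def2-SVP in the gas phase, in electronic energy, between the separate, relaxed molecules of the two sides. The blind forecast of -57.0 kcal/mol for the reaction energy in electronic energy between the separate, relaxed molecules of the two sides at ωB97M-V/def2-TZVP//B3LYP-D3(BJ)/def2-SVP in the gas phase proved 16.3 kcal/mol too low.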